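`C[C:3]#[CH:5].C1CC1[S:1][OH:4]>>C/[CH:3]=[CH:5]/[S@:1](C1CC1)=[O:4]`

`C[C:3]#[CH:5].CC(=O)OC[S:1][OH:4]>>CC(=O)OC[S@@:1](/[CH:5]=[CH:3]/C)=[O:4]`

As drawn, from left to right, either reaction is a syn addition of a sulfenic acid to an alkyne over five centres, giving the vinyl sulfoxide.

The single change between the two structures is the group on S1. The cyclopropyl member carries a three-membered carbon ring there, attached through one ring carbon. The acetoxymethyl member carries a methylene carbon there, and that carbon bears the oxygen of an acetate ester. In both members this group sits directly on S1, an atom that gains a bond in the reaction.

Everything else in the drawings is shared. The alkyne is propyne: C3 carries the methyl group, C5 carries the terminal hydrogen, and C3-C5 is the triple bond. The other partner is the sulfenic acid, where S1 holds the varied group and O4, and O4 holds H4.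

In both reactions, C5-S1 forms, C3-H4 forms and O4-H4 breaks. C3-C5 is drawn as a double bond in the products, and the sulfur-oxygen link, single in the acid, is drawn double.

Each product is a propenyl sulfoxide. S1 holds O4, C5 and the varied group, and C3 holds the former H4 and the methyl group. As drawn, the methyl group and S1 stand on opposite sides of the alkene.

Every barrier below is an electronic energy in the gas phase; both levels use one set of geometries, optimised at B3LYP-D3(BJ)/def2-SVP; a gap is called only where it is larger than 1.0 kcal/mol; both members' barriers are counted from the separated molecules.

At B3LYP/def2-SVP one finds a barrier of 17.6 kcal/mol for the cyclopropyl member and of 23.5 kcal/mol for the acetoxymethyl member; the cyclopropyl member's is the lower by 5.9 kcal/mol.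

The cyclopropyl member comes to a barrier of 11.8 kcal/mol at B3LYP-D3(BJ)/def2-SVP, the acetoxymethyl member to one of 17.7 kcal/mol; the gap is 5.9 kcal/mol, and the lower barrier is the cyclopropyl member's.

From B3LYP/def2-SVP to B3LYP-D3(BJ)/def2-SVP the cyclopropyl member's barrier moves by -5.8 kcal/mol and the acetoxymethyl member's by -5.8 kcal/mol: taken as the acetoxymethyl member's barrier less the cyclopropyl member's, the gap is +5.9 kcal/mol before the change and after, the same to the tenth.

Across 274 counted pairs of 197 reactions in this class, the sizes of the moves have these medians: 6.4 kcal/mol for a barrier, 0.5 kcal/mol for a gap; for eight of ten gaps the move is 1.0 kcal/mol or less; 125 of the pairs have a gap that is called at B3LYP/def2-SVP: at B3LYP-D3(BJ)/def2-SVP the order is kept in 93 of these, turned round in 1 and too close to call in 31; the count takes in this pair too.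

Should a further pair of this class come up, the gap at B3LYP/def2-SVP carries over to B3LYP-D3(BJ)/def2-SVP as it is, within 1.0 kcal/mol in eight cases of ten; a single barrier is another matter: its median move, 6.4 kcal/mol, is at least twice the gap's, 0.5 kcal/mol; what is counted is what the change of level does to a pair's gap, not the error of either level.

For this pair the gap's move is 0.0 kcal/mol: within the 1.0 kcal/mol that covers eight cases of ten; the cyclopropyl member has the lower barrier at B3LYP/def2-SVP and at B3LYP-D3(BJ)/def2-SVP alike: the order holds.

How often such an estimate holds was counted on some computed cases of the class; for further cases it may hold less often.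

Outside that comparison, on the same geometries, the more reliable ωB97M-V/def2-TZVP gives barriers of 19.0 kcal/mol for the cyclopropyl member and 23.9 kcal/mol for the acetoxymethyl member.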